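A: The forecaster could see the structures, the bonds that change, the level, the medium and what was asked. It could see no number of the calculation. The step as drawn is `CCOC(=O)[C:5]1=[C:4](C)[CH2:9][N:8]=[N:1][CH2:2]1>>CCOC(=O)[C:5]([C:4](C)=[CH2:9])=[CH2:2].[N:8]#[N:1]`.

B: What can be read off that drawing?

A: The reactant is a six-membered ring. The ester group sits on C5 and a methyl group on C4. C2 and C9 are the saturated ring carbons, each bonded to a nitrogen, and N1 and N8 are joined by a double bond. C9-N8 and C2-N1 break. C5-C2 and C9-C4 rise to double bonds, C4-C5 drops to a single bond, and N1-N8 ends as the triple bond of dinitrogen.

A: As drawn, from left to right, this step is a retro-Diels-Alder loss of dinitrogen from a 3,6-dihydropyridazine to a diene.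

B: What did the forecaster make of the two substituents?

A: The forecaster reasoned that the ester group on C5 would ease the stretching of C2-N1. The methyl group on C4 should offer only weak help to C9-N8. The forecaster concluded that C2-N1 would be slightly longer than C9-N8 at the transition state.

B: And the energy of the step?

A: The forecaster argued that dinitrogen plus a conjugated diene should give a large driving force. That should pull the transition state toward the reactant side, and the forecaster concluded that it would be early. The ester group was expected to add a little push to the barrier through the more conjugated diene.

B: Now the calculation. Where do the two breaking bonds start?

A: The optimised structure has C9-N8 at 1.50 Å at the reactant end of the path and C2-N1 at 1.50 Å.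

B: And at the saddle point?

A: It has a single imaginary frequency of 499i cm-1, and the structure there shows C9-N8 at 1.95 Å at the transition state. The forecast of 2.12 Å for C9-N8 came out 0.17 Å too long.

B: The other bond?

A: Its computed value is C2-N1 at 1.74 Å. As for this distance, the forecast of 2.18 Å for C2-N1 came out 0.44 Å too long. C9-N8 at the transition state, 1.95 Å, is longer than C2-N1, 1.74 Å. The forecast that C2-N1 would be the longer of the two does not hold.

B: How is the motion over the saddle point shared?

A: Of the stretching of the two breaking bonds in the imaginary mode, C9-N8 makes up 54%.

B: What do the bond orders add?

A: Here the charges are IAO charges and the bond orders are of Wiberg's kind, in the IAO basis, at B3LYP-D3(BJ)/def2-SVP. The breaking pair shows C9-N8 with a bond order of 0.51 at the transition state and C2-N1 with a bond order of 0.64. The carbon chain has C9-C4 with a bond order of 1.33, C5-C2 with a bond order of 1.23 and C4-C5 with a bond order of 1.43. Between the nitrogens stands N1-N8 with a bond order of 2.37.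

B: How far have the breaking bonds come?

A: C9-N8 has covered 46% of the way to its product bond order, and C2-N1 has covered 33% of the way to its product bond order. On average the two breaking bonds stand at 40% of their change in bond order, with a synchronicity of 0.84 at the transition state.

B: Where does that place the saddle point?

A: The blind forecast that the transition state would be early holds: the transition state is early.

B: How many stages does the path have?

A: The path has a single stage.

B: And the charge on a nitrogen?

A: N1 runs from -0.09 e on N1 at the reactant end of the path to -0.04 e on N1 at the transition state.

B: That leaves the energies. What separates the two ends of the step?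

A: Energies are given in electronic energy at ωB97M-V/def2-TZVP//B3LYP-D3(BJ)/def2-SVP in the gas phase, unless something else is named, and a barrier is counted from the minimum at the reactant end of the path. Between the ends stands a -34.0 kcal/mol reaction energy in electronic energy between the minima at the two ends of the path at ωB97M-V/def2-TZVP//B3LYP-D3(BJ)/def2-SVP in the gas phase.

B: And the climb?

A: The calculation gives a barrier in electronic energy above the minimum at the reactant end of the path at ωB97M-V/def2-TZVP//B3LYP-D3(BJ)/def2-SVP in the gas phase that comes to 14.1 kcal/mol. The blind forecast of 27.0 kcal/mol for the barrier in electronic energy above the minimum at the reactant end of the path at ωB97M-V/def2-TZVP//B3LYP-D3(BJ)/def2-SVP in the gas phase came out 12.9 kcal/mol too high.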